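Notes to self on one saddle point and the numbers that get quoted for it. The step as drawn: `Fc1cccc([C@@H:2]([CH:5]=[CH2:9])[O:7][C:4](C(Cl)(Cl)Cl)=[NH:3])c1>>Fc1cccc(/[CH:2]=[CH:5]/[CH2:9][NH:3][C:4](C(Cl)(Cl)Cl)=[O:7])c1`. On the left, C2 carries a fluorophenyl ring, one hydrogen and O7, and next to it sits C5, the inner carbon of a vinyl group whose outer end is C9. O7 links C2 to C4. C4 carries the trichloromethyl group and is double-bonded to N3, which bears one hydrogen. Walk along the chain N3, C4, O7, C2, C5, C9: six atoms, and its two ends are the pair that meet. On the right, the fluorophenyl ring sits on a trans alkene, C9 is a methylene group joined to N3, and C4 is a carbonyl carbon still holding the trichloromethyl group.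

So N3-C9 forms and O7-C2 breaks. C4-O7 rises to a double bond and N3-C4 drops to a single bond. C2-C5 rises to a double bond and C5-C9 drops to a single bond. As drawn, from left to right, this step is a [3,3]-sigmatropic rearrangement of an allylic imidate to an amide (the Overman type).

Now the questions for later me. How high is the saddle point above the reactant? In which kind of energy, and from which zero? How far does the figure move when the structures stay and the method around them changes?

Energies are given in electronic energy at ωB97M-V/def2-TZVP//B3LYP-D3(BJ)/def2-SVP in the gas phase, unless something else is named, and a barrier is counted from the reactant at its lowest located minimum. The step faces a 31.3 kcal/mol barrier in electronic energy above the reactant at its lowest located minimum at ωB97M-V/def2-TZVP//B3LYP-D3(BJ)/def2-SVP in the gas phase.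

Next, keep the structures and swap the level. On the geometries optimised at B3LYP-D3(BJ)/def2-SVP, the saddle point's and those of the minima on both sides, the barrier in electronic energy above the reactant at its lowest located minimum in the gas phase comes to 24.6 kcal/mol at B3LYP-D3(BJ)/def2-SVP, 28.9 kcal/mol at PBE0-D3(BJ)/def2-SVP, 27.5 kcal/mol at PBE0-D3(BJ)/def2-TZVP and 31.3 kcal/mol at ωB97M-V/def2-TZVP.

How far does each figure sit from the one at the level that made the geometries? In electronic energy in the gas phase, the change from B3LYP-D3(BJ)/def2-SVP to PBE0-D3(BJ)/def2-SVP//B3LYP-D3(BJ)/def2-SVP raises the barrier, counted from the reactant at its lowest located minimum, by 4.3 kcal/mol. Beside that, in electronic energy in the gas phase, the change from B3LYP-D3(BJ)/def2-SVP to PBE0-D3(BJ)/def2-TZVP//B3LYP-D3(BJ)/def2-SVP raises the barrier, counted from the reactant at its lowest located minimum, by 2.9 kcal/mol.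

Then the surroundings of the molecule, in four settings: two solvents, each in two continuum models. Going from the gas phase to a conductor-like polarizable continuum model of acetonitrile at B3LYP-D3(BJ)/def2-SVP, in electronic energy, lowers the barrier, counted from the reactant at its lowest located minimum, by 2.9 kcal/mol. Beside that, going from the gas phase to the SMD (solvation model based on density) continuum model of acetonitrile at B3LYP-D3(BJ)/def2-SVP, in electronic energy, lowers the barrier, counted from the reactant at its lowest located minimum, by 3.0 kcal/mol. Now the second solvent. Going from the gas phase to a conductor-like polarizable continuum model of toluene at B3LYP-D3(BJ)/def2-SVP, in electronic energy, lowers the barrier, counted from the reactant at its lowest located minimum, by 1.5 kcal/mol. Beside that, going from the gas phase to the SMD (solvation model based on density) continuum model of toluene at B3LYP-D3(BJ)/def2-SVP, in electronic energy, lowers the barrier, counted from the reactant at its lowest located minimum, by 1.4 kcal/mol.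

Where does the path end up, once the carbonyl and the trans alkene are in place? The path ends on a -21.9 kcal/mol reaction energy in electronic energy between the minima at the two ends of the path at B3LYP-D3(BJ)/def2-SVP in the gas phase. The step shows a -18.6 kcal/mol reaction energy in electronic energy between the minima at the two ends of the path at ωB97M-V/def2-TZVP//B3LYP-D3(BJ)/def2-SVP in the gas phase.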